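`Clc1cccc(/[CH:8]=[CH:6]/[CH2:7][B:9](Cl)Cl)c1>>Clc1cccc([C@H:8]([B:9](Cl)Cl)[CH:6]=[CH2:7])c1`

`C[Si](C)(C)/[CH:8]=[CH:6]/[CH2:7][B:9](Cl)Cl>>C[Si](C)(C)[C@H:8]([CH:6]=[CH2:7])[B:9](Cl)Cl`

Read from left to right, both reactions drawn here are of one class: each is a 1,3-borotropic shift of an allylboron compound.

The single change between the two structures is the group on C8: a 3-chlorophenyl group in the 3-chlorophenyl member, a trimethylsilyl group in the trimethylsilyl member. The ring of the 3-chlorophenyl member is bonded to C8 through one carbon, with its chlorine meta to that carbon; the silicon of the trimethylsilyl member bears three methyl groups and is bonded to C8 directly. The rest of each reactant is one and the same: a three-carbon chain runs from the methylene carbon C7 through C6 to C8, with a double bond between C6 and C8, and boron B9, bearing two chlorine atoms, is attached to C7. In both reactions B9-C8 forms and B9-C7 breaks. C7-C6 rises to a double bond and C6-C8 drops to a single bond. The changed group thus sits on an atom that gains a bond, and it stays on that atom throughout. Each product is again an allylboron compound: C8, a stereocentre as drawn, bears B9 with its two chlorine atoms, the changed group, one hydrogen and a vinyl group made of C6 and the terminal methylene C7.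

The kind of energy and the level stay the same throughout: electronic energy, at B3LYP-D3(BJ)/def2-SVP; for either member a barrier is the height above the reactant at its lowest located minimum; two barriers that lie 1.0 kcal/mol or less apart count as too close to call; the geometries come from the gas phase for both media.

The 3-chlorophenyl member's barrier stands at 26.0 kcal/mol and the trimethylsilyl member's at 21.2 kcal/mol in the gas phase, a gap of 4.8 kcal/mol with the trimethylsilyl member as the lower.

The barriers in a conductor-like polarizable continuum model of acetonitrile are 23.1 kcal/mol for the 3-chlorophenyl member and 18.4 kcal/mol for the trimethylsilyl member; the trimethylsilyl member's is the lower by 4.7 kcal/mol.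

Going from the gas phase to the conductor-like model of acetonitrile, the barrier of the 3-chlorophenyl member moves by -2.9 kcal/mol, that of the trimethylsilyl member by -2.8 kcal/mol; with its sign, as the trimethylsilyl member's barrier less the 3-chlorophenyl member's, the gap reads -4.8 kcal/mol and then -4.7 kcal/mol: a move of 0.1 kcal/mol.

Across 130 counted pairs of 95 reactions in this class, a barrier's move has a median size of 2.6 kcal/mol, a gap's move one of 0.3 kcal/mol, and eight of ten gaps move by no more than 0.5 kcal/mol; among the 88 pairs with a called gap in the gas phase the order is the same in the conductor-like model of acetonitrile for 82, the other way round for none and too close to call for 6; the count takes in this pair too.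

Turning to a further pair of the class, the estimate of the gap in the conductor-like model of acetonitrile is the gap in the gas phase, to within 0.5 kcal/mol in eight cases of ten; a single barrier is another matter: its median move, 2.6 kcal/mol, is at least twice the gap's, 0.3 kcal/mol; how true the continuum model is lies outside these numbers.

For this pair the gap's move is 0.1 kcal/mol: within the 0.5 kcal/mol that covers eight cases of ten; the order of the two holds, with the trimethylsilyl member the lower in the gas phase as in the conductor-like model of acetonitrile.

How often such an estimate holds was counted on some computed cases of the class; for further cases it may hold less often.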